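Two small molecules meet here, `[H]/[N:2]=[CH:8]/C` and `N[CH:1]=[O:4]`. In the first, N2 carries a hydrogen and is doubly bonded to C8, which carries a hydrogen and a methyl group. In the second, C1 carries a hydrogen and an amino group and is doubly bonded to O4. The product is `C[CH:8]1[O:4][CH:1](N)[NH:2]1`, a ring of four atoms made up of C8, O4, C1 and N2.

Which bonds must change? N2-C1 forms and C8-O4 forms. C1-O4 drops to a single bond, and C8-N2 drops to a single bond as well. The four reacting atoms also make up the ring of the transition state.

What would one expect from the structures alone? The forecaster reasoned that N2 with its lone pair would be the attacking end and that C1 would be the end attacked. It thought that the amino group on C1 would blunt this attack. The forecaster expected N2-C1 to change before C8-O4. Negative charge should then gather on O4 and positive charge on C8, and O4 should afterwards swing onto C8. The forecaster expected a single saddle point with no true intermediate, since it thought that a gas-phase path would offer nothing to hold separated charges. The path would thus run in two stages. The forecaster argued that the transition state should be late, since ring closure would be the cheaper part at the end. The barrier was expected to be that of a sluggish reaction between two neutral partners.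

Some conventions come next. For the energies, the level is B3LYP-D3(BJ)/def2-SVP in the gas phase and the energies are given in electronic energy, unless something else is named; a barrier is counted from the complex of the two partners. For the bonds, by bond order is meant the Wiberg bond order in the IAO basis, by charge the IAO charge.

Where do the four atoms stand at the reactant end of the path? The calculation gives a point there: 3% into the stretch of the path in which the bonds change, the electronic energy at B3LYP-D3(BJ)/def2-SVP in the gas phase stands at 22.6 kcal/mol above the complex of the two partners; N2-C1 is 2.34 Å long (bond order 0.04), C8-O4 is 2.16 Å long (0.07).

The thing to look at next is the top of the profile. According to the calculation, the transition state comes at 49% of the stretch of the path in which the bonds change. On its position, the blind forecast that the transition state would be late does not hold: judged by how far the bond changes have come, the transition state is central.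

How high is that top? The calculation gives a barrier of 50.1 kcal/mol in electronic energy above the complex of the two partners at B3LYP-D3(BJ)/def2-SVP in the gas phase. On the same geometries it gives a barrier of 49.2 kcal/mol in electronic energy above the complex of the two partners at ωB97M-V/def2-TZVP//B3LYP-D3(BJ)/def2-SVP in the gas phase. As for the height, the blind forecast of 40.0 kcal/mol for the barrier in electronic energy above the complex of the two partners at B3LYP-D3(BJ)/def2-SVP in the gas phase came out 10.1 kcal/mol too low.

Do the two new bonds change one after the other? The calculation finds that N2-C1 is half changed at 55% of the stretch of the path in which the bonds change, while C8-O4 is half changed at 50% of that stretch. On the sequence, the blind forecast that N2-C1 would change before C8-O4 along the path stays open: the calculation does not settle it. On the shape of the path, the forecast that the path would run in two stages does not hold: the path runs in one stage.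

What remains is the product end, where the two new ring bonds are the thing to watch. The calculation gives this point: 96% into the stretch of the path in which the bonds change, the electronic energy at B3LYP-D3(BJ)/def2-SVP in the gas phase stands at 25.5 kcal/mol above the complex of the two partners; N2-C1 is 1.62 Å long (bond order 0.86), C8-O4 is 1.47 Å long (0.89).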